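Both reactions start from the same molecule, `CC/[CH:7]=[N+:9](/C)[O-:8]`, and in both it adds across a terminal carbon-carbon double bond to give a five-membered ring with nitrogen and oxygen side by side. With the cyclopropyl group on the alkene, the reaction is drawn as `CC/[CH:7]=[N+:9](/C)[O-:8].C1CC1[CH:2]=[CH2:5]>>CC[C@H:7]1[N:9](C)[O:8][C@@H:2](C2CC2)[CH2:5]1`. With the methoxycarbonyl group, it is drawn as `CC/[CH:7]=[N+:9](/C)[O-:8].COC(=O)[CH:2]=[CH2:5]>>CC[C@@H:7]1[N:9](C)[O:8][C@H:2](C(=O)OC)[CH2:5]1`. Go through the labels and the drawn changes are the same on both lines: C7-C5 forms, O8-C2 forms, C5-C2 drops to a single bond and C7-N9 drops to a single bond.

The one thing that has been swapped is the group on C2. C2 gains a bond in this step, so the group sits directly on a reacting atom. The other new bond goes to C5, the methylene end of the alkene, one atom along from the group.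

Looking at this pair as a synthetic chemist, I have a few plain questions. How high is the barrier with each group? Does the bond forming at C2 respond to the swap? How evenly do the two new bonds share the work, and where does each reaction end up?

Start with the barrier. What follows is electronic energy at ωB97M-V/def2-TZVP on geometries from B3LYP-D3(BJ)/def2-SVP in the gas phase, with each barrier counted from the separated molecules, wherever nothing else is named. From the cyclopropyl member to the methoxycarbonyl member the barrier in electronic energy above the separated molecules at ωB97M-V/def2-TZVP//B3LYP-D3(BJ)/def2-SVP in the gas phase goes down by 3.9 kcal/mol, from 13.6 kcal/mol to 9.7 kcal/mol.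

Now for the transition states themselves. Bond orders are Wiberg bond orders in the IAO basis, at B3LYP-D3(BJ)/def2-SVP. The transition state is early in both members. The calculation has an exo transition state for the cyclopropyl member. The methoxycarbonyl member has an exo transition state with its carbonyl group s-cis.

The group stands on C2. The bond to ask about next is O8-C2. Has it come further with one group than with the other, and what about C7-C5 at the methylene end? The two members are about the same in the mean share of their change in bond order that the two forming bonds have made, the share of its change in bond order that C7-C5 has made and the share of its change in bond order that O8-C2 has made, all at the transition state.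

Within the methoxycarbonyl member, C7-C5 is further along than O8-C2 at the transition state of the methoxycarbonyl member. How evenly do the two new bonds develop in each reaction? The synchronicity at the transition state of the cyclopropyl member, 0.86, is larger than that at the transition state of the methoxycarbonyl member, 0.80.

Then there is the finished ring, the thing a chemist actually puts in a vial. For the step as a whole, the reaction energy in electronic energy between the separate, relaxed molecules of the two sides at ωB97M-V/def2-TZVP//B3LYP-D3(BJ)/def2-SVP in the gas phase for the methoxycarbonyl member, -30.1 kcal/mol, is higher than that for the cyclopropyl member, -33.1 kcal/mol.

One last look at the two barriers: the barrier in electronic energy above the separated molecules at B3LYP-D3(BJ)/def2-SVP in the gas phase for the cyclopropyl member, 8.5 kcal/mol, is higher than that for the methoxycarbonyl member, 3.2 kcal/mol.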